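A: On both sides of this step the indole keeps its sulfur-linked acetamide chain, and that chain still ends in a methoxybenzyl group on the amide nitrogen. Here is the step: `[Ni:1](<-[C:4]1N(C(C)C)C=CN1C(C)C)([CH2:3][CH2:5]c1c2[nH]cc(SCC(=O)NCc3ccccc3OC)c2ccc1)[Br:2]>>[NiH:1]<-1(<-[CH2:3]=[CH:5]1c1c2[nH]cc(c2ccc1)SCC(=O)NCc1ccccc1OC)([Br:2])<-[C:4]1N(C(C)C)C=CN1C(C)C`

B: How were the structures and their energies obtained?

A: OrbMol v2 (a neural network potential) supplied structures and energies.

B: Which kind of step do we have in the drawing?

A: The drawing shows a beta-hydride elimination at nickel.

B: What sits on the metal?

A: In the starting complex Ni1 bears a diisopropyl imidazolylidene carbene and bromide. The third group is an alkyl chain: Ni1 is bonded to C3, C3 to C5, and C5 to the benzene ring of the indole. Arrows in the drawing mark ligand atoms that lend electrons to the metal, and neighbouring carbons with arrows are held side-on as one unit.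

B: Which atoms move?

A: As drawn, Ni1-H5 forms, and C5-H5 breaks; C5 joins Ni1 as part of the bound alkene.

B: Does the drawing hide any contact at the start?

A: The drawing leaves it out, but at the start H5 and C5 are already held by Ni1, an agostic contact. At the start C5-H5 comes to 1.21 Å. Ni1-C5 is 2.11 Å at the start.

B: Which spin state was used?

A: All three points were computed with paired spins, as a singlet.

B: How are the groups arranged around nickel?

A: At the start C3 stands across Ni1 from C4, at the end the former H5 from Br2; rearranged forms were not examined.

B: What does the hydrogen do along the path, and how do the other bonds respond?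

A: Ni1-H5 reads 1.44 Å in the transition state, against 1.61 Å at the start and 1.45 Å at the end. Ni1-C3 passes from 1.89 Å at the start to 2.00 Å in the transition structure. C3-C5 runs from 1.48 Å through 1.39 Å in the transition state to 1.36 Å. Ni1-C4 is 1.97 Å at the start, 1.91 Å in the transition state and 1.87 Å at the end. At the start Ni1-Br2 is 2.30 Å, at the saddle point 2.37 Å, at the end 2.40 Å.

B: Can you give C5-H5 in the transition state as well?

A: The saddle-point length of C5-H5 is left out, as the method fixes it less well.

B: Then how were the energies finished?

A: OrbMol v2 aims to copy ωB97M-V/def2-TZVPD; a small network trained at that level on like steps corrected its electronic energies. The electronic energies hold no zero-point energy, while a hydrogen moves in this step.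

B: And what do they say about the step?

A: Counting starts at the starting minimum, with gas-phase electronic energy. The step has a barrier of 3.7 kcal/mol. A single starting conformer lies behind the barrier. The end lies at 0.4 kcal/mol against the start, which counts as level.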